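`C[C:9](N/[C:1](C)=[CH:2]/C)=[O:4]`

Look at the ring of atoms in which the bonds change: C9, C1, C2 and O4, a ring of four reacting atoms at the saddle point. Where do these atoms sit in the starting molecule? Here it is with its labels: `C[C:9](N/[C:1](C)=[CH:2]/C)=[O:4]`. C9 and O4 are the carbon and the oxygen of the acetyl carbonyl group. C1 and C2 are the two carbons of the alkene. The nitrogen joins C9 to C1, and each of C9, C1 and C2 carries a methyl group.

What has to happen on the way to `C[C:9]12N[C:1]1(C)[CH:2](C)[O:4]2`? The bond C9-C1 forms, and the bond C2-O4 forms. The bond C1-C2 drops to a single bond, and so does C9-O4. You can read the rings off the product as drawn: C9, the nitrogen and C1 make a ring of three atoms, and C9, C1, C2 and O4 make a ring of four atoms, the two sharing one edge.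

The saddle point and the minima on both sides of it were optimised at B3LYP-D3(BJ)/def2-SVP, and the other levels are single points on those structures. That leaves you with questions. How high is the barrier at the level of the geometries? What do the other levels give for it? And what does the dispersion term do?

You need a convention for that: energies are given in electronic energy at B3LYP-D3(BJ)/def2-SVP in the gas phase, unless something else is named, and a barrier is counted from the minimum at the reactant end of the path.

Take the barriers one level after another. The level of the geometries yields a barrier of 90.2 kcal/mol in electronic energy above the minimum at the reactant end of the path at B3LYP-D3(BJ)/def2-SVP in the gas phase. Leave the dispersion term away and you get a barrier of 91.2 kcal/mol in electronic energy above the minimum at the reactant end of the path at B3LYP/def2-SVP//B3LYP-D3(BJ)/def2-SVP in the gas phase. The third level returns a barrier of 86.1 kcal/mol in electronic energy above the minimum at the reactant end of the path at ωB97M-V/def2-TZVP//B3LYP-D3(BJ)/def2-SVP in the gas phase.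

And the energy between the two ends of the path? In the same order of levels, the calculation finds a reaction energy of 51.5 kcal/mol in electronic energy between the minima at the two ends of the path at B3LYP-D3(BJ)/def2-SVP in the gas phase. Next comes a reaction energy of 52.0 kcal/mol in electronic energy between the minima at the two ends of the path at B3LYP/def2-SVP//B3LYP-D3(BJ)/def2-SVP in the gas phase. The third entry is a reaction energy of 43.8 kcal/mol in electronic energy between the minima at the two ends of the path at ωB97M-V/def2-TZVP//B3LYP-D3(BJ)/def2-SVP in the gas phase.

Now the shifts of the barrier. As for the dispersion term, at B3LYP-D3(BJ)/def2-SVP, in electronic energy, the D3(BJ) dispersion term moves the barrier, counted from the minimum at the reactant end of the path, by 1.0 kcal/mol, which counts as about the same. As for the third level, in electronic energy in the gas phase, the change from B3LYP-D3(BJ)/def2-SVP to ωB97M-V/def2-TZVP//B3LYP-D3(BJ)/def2-SVP lowers the barrier, counted from the minimum at the reactant end of the path, by 4.2 kcal/mol.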